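How high is the barrier for turning `[CH2:4]=[CH:8][C@@H:2]([O:3][C:5](=[NH:6])C(F)(F)F)C(F)(F)F` into `O=C(NC/C=C/C(F)(F)F)C(F)(F)F`, and how far does that number differ from one level of theory to the next?

The bond N6-C4 has to form and the bond O3-C2 has to break. C5-O3 rises to a double bond and C2-C8 rises to a double bond, while N6-C5 drops to a single bond and C8-C4 drops to a single bond. In the reactant, C2 carries a trifluoromethyl group, O3 and C8, and C8 is double-bonded to the end carbon C4. O3 links C2 to C5, and C5 carries the second trifluoromethyl group and the double bond to N6. So N6 and C4 are the two ends of a chain of six atoms: C4, C8, C2, O3, C5, N6. In the product, N6 is bonded to C4 and to C5, C5 is double-bonded to O3, and the trifluoromethyl group on C2 stands at a double bond to C8.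

The step drawn here, read from left to right, is a [3,3]-sigmatropic rearrangement of an allylic imidate to an amide (the Overman type).

The saddle point and the minima on both sides were optimised at B3LYP-D3(BJ)/def2-SVP. At the saddle point the reacting atoms form a ring of six atoms, a chair. Two questions are open. How high does that saddle point stand above the reactant, and what energy separates the two sides? And what does each further level, a single point on those geometries, give for the same quantities?

The level is B3LYP-D3(BJ)/def2-SVP in the gas phase and the energies are given in electronic energy, unless something else is named; a barrier is counted from the reactant at its lowest located minimum. For the climb to the saddle point the calculation finds a barrier in electronic energy above the reactant at its lowest located minimum at B3LYP-D3(BJ)/def2-SVP in the gas phase that comes to 33.5 kcal/mol. For the two sides the optimised minima give a -21.5 kcal/mol reaction energy in electronic energy between the separate, relaxed molecules of the two sides at B3LYP-D3(BJ)/def2-SVP in the gas phase.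

Next comes M06-2X/6-31G(d). Computed this way, the step has a barrier in electronic energy above the reactant at its lowest located minimum at M06-2X/6-31G(d)//B3LYP-D3(BJ)/def2-SVP in the gas phase that comes to 39.5 kcal/mol. The reaction itself comes out with a -18.0 kcal/mol reaction energy in electronic energy between the separate, relaxed molecules of the two sides at M06-2X/6-31G(d)//B3LYP-D3(BJ)/def2-SVP in the gas phase. In electronic energy in the gas phase, the change from B3LYP-D3(BJ)/def2-SVP to M06-2X/6-31G(d)//B3LYP-D3(BJ)/def2-SVP raises the barrier, counted from the reactant at its lowest located minimum, by 6.1 kcal/mol.

One further single point remains. On the same structures the step has a barrier in electronic energy above the reactant at its lowest located minimum at ωB97X-D/def2-TZVP//B3LYP-D3(BJ)/def2-SVP in the gas phase that comes to 39.1 kcal/mol. For the two sides the single points yield a -21.1 kcal/mol reaction energy in electronic energy between the separate, relaxed molecules of the two sides at ωB97X-D/def2-TZVP//B3LYP-D3(BJ)/def2-SVP in the gas phase. In electronic energy in the gas phase, the change from B3LYP-D3(BJ)/def2-SVP to ωB97X-D/def2-TZVP//B3LYP-D3(BJ)/def2-SVP raises the barrier, counted from the reactant at its lowest located minimum, by 5.6 kcal/mol.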